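You asked which bonds change in this step: `[RhH2+:5]<-1<-2(<-[CH:7](CONC(=[O:4])C3C[C@@H](N)CC=3)=[CH2:6]2)(<-[OH:8]C)<-[P:1](CCC[P:2]1(C)C)(C)C>>[RhH+:5]<-1(<-[P:2](CCC[P:1]1(C)C)(C)C)([C@H:7](CONC(=[O:4])C1=CC[C@H](N)C1)[CH3:6])<-[OH:8]C`. C6-H5 forms, and Rh5-H5 and Rh5-C6 pass into an agostic contact. What happens here is a hydride shift from a cationic rhodium dihydride to the end carbon of a bound alkene.

Read the drawing from the metal outward. Rh5 carries H5, a second, unnamed hydride and the alkene C6-C7 held side-on. The ligands of Rh5 at the start include bis(dimethylphosphino)propane and methanol. The system holds one positive charge overall, with no counterion. C7 bears a chain that runs through a methylene, an oxygen and a nitrogen to the carbonyl with O4, and that carbonyl sits on a five-membered ring with a ring alkene and an amino group. The alkene starts lined up with the bond from Rh5 to H5, so no turn is in the barrier. The source of coordinates and energies is a neural network potential named OrbMol v2.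

A blind forecaster saw a note on the starting form, the drawing and the kind of step, and no number. It reasoned that a cationic, electron-poor, crowded rhodium dihydride with a strongly donating diphosphine held activated hydrides, and that an alkene already lined up with the metal-hydrogen bond needed only a slide of H5 onto C6 while C7 tightened onto the metal, which pointed to a small barrier. It judged that methanol, a weak donor, stayed on the metal and kept H8 in contact with nearby polar groups, and that the secondary alkyl at C7 paid a little for the chain beside it. It reckoned that the open site in the product could be partly filled by an agostic contact from the new methyl group or by O4 reaching back to the metal. Trading a metal-hydrogen bond and an alkene pi bond for a carbon-hydrogen bond and a metal-carbon bond looked favourable to it, though only moderately, as coordination was lost. An exothermic step with a small barrier suggested an early saddle to it, with H5 staying near the metal.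

Now for the calculation. OrbMol v2 imitates ωB97M-V/def2-TZVPD; a small network trained at this level on like steps corrected the electronic energies. The electronic energies include no zero-point energy, while a hydrogen moves in this step. The measure is gas-phase electronic energy, from the first minimum. The step has a barrier of 1.8 kcal/mol. A single initial conformer lies behind the barrier. For the barrier the forecast stood at 6.0 kcal/mol, 4.2 kcal/mol too high. The step also has a barrier that comes to 6.4 kcal/mol for the way back. The end lies 4.6 kcal/mol below the start. On the end minus the start the forecaster gave -7.0 kcal/mol, which is 2.4 kcal/mol too low. In one direction, forward or back, the barrier is near the error of the method.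

Next, follow the atoms, starting with the hydrogen that travels. Rh5-H5 passes from 1.58 Å through 1.62 Å at the top of the barrier to 1.85 Å. On Rh5-H5 in the transition state the forecaster named 1.68 Å, which is 0.06 Å too long. Rh5-C6 passes from 2.24 Å through 2.23 Å at the top of the barrier to 2.32 Å. At the top of the barrier the angle Rh5-H5-C6 comes to about 85°; it is 74° in the starting form and 97° in the final form. At the end C6 is a methyl carbon and C7 is an alkyl carbon on Rh5. C6-H5 is 1.19 Å in the final form. It is not drawn, but at the end H5 and C6 are still held by Rh5, an agostic contact. C7-C6 moves from 1.38 Å in the starting form to 1.42 Å at the top of the barrier and to 1.50 Å in the final form. Rh5-C7 is 2.16 Å at the top of the barrier and 2.07 Å in the final form.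

The phosphorus atoms stay on the metal throughout. Rh5-P1 goes from 2.36 Å through 2.32 Å at the top of the barrier to 2.23 Å. Rh5-P2 is 2.27 Å in the starting form, 2.29 Å at the top of the barrier and 2.35 Å in the final form. Methanol also stays on Rh5 in the end structure. The contact H8···O4 keeps the value 1.7 Å from start to end.

Two remarks on scope finish the answer. One arrangement of the ligands was computed. The saddle-point length of C6-H5 is left out, as the method fixes it less well.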